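Which bonds have to be made and which broken, atom label by atom label, in `C[CH:4](N)[NH:5][C:7](C)(C)[CH2:9]C>>C/[C:4](N)=[NH+:5]\[C-:7](C)C.C[CH3:9]`? What is called its class here: steps of two public data sets, computed anew, whose bonds form, break and change in order between the same elements and in the same pattern as this one's.

Read the left side with me. You have one open-chain molecule, with no ring and no formal charge. C4 carries four substituents: a methyl group, an amino group, the hydrogen H4 and the nitrogen N5. N5 is a secondary amine nitrogen with a hydrogen of its own, and it links C4 to C7. And what does C7 carry? Two methyl groups, N5 and C9, with no hydrogen on it. C9 is a methylene carbon whose other neighbour is a methyl group, which makes C9 and that methyl an ethyl group on C7.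

Now the changes. C7-C9 breaks, and that takes the ethyl group off C7. C4-H4 breaks as well, in the same step. C9-H4 is the one new bond. How far apart are H4 and C9 on the left side? Trace the chain from H4 through C4, N5 and C7 to C9: those are the atoms that the reaction spans.

What comes out? Two molecules. One is ethane, with the former H4 now on C9. The other is a chain of C4, N5 and C7, drawn with a pair of formal charges that cancel. C4 now has a double bond to N5 and keeps its methyl and amino groups, N5 bears the formal positive charge and keeps its hydrogen, and C7, with its two methyl groups, bears the formal negative charge.

Electronic energies in the gas phase, barriers from the minimum at the reactant end of the path; both levels on geometries from B3LYP-D3(BJ)/def2-SVP. The barrier of this step: 84.4 kcal/mol at M06-2X/def2-TZVP; 85.1 kcal/mol at ωB97M-V/def2-TZVP; the move, +0.7 kcal/mol. The 79 steps of its class computed alike show +0.4 kcal/mol in the median for that change, eight of ten between -0.1 kcal/mol and +0.8 kcal/mol: this step lies inside that span. A small median move, +0.4 kcal/mol: what counts on a next step of this class computed alike is the allowance, 0.5 kcal/mol around the barrier at M06-2X/def2-TZVP with the median added: it held in eight of ten or more of these steps. For this step too the sum came within the allowance: 84.8 kcal/mol, 0.3 kcal/mol from its barrier at ωB97M-V/def2-TZVP; taken as it is, the barrier at M06-2X/def2-TZVP misses that at ωB97M-V/def2-TZVP by 0.7 kcal/mol; this step is one of the 79 steps counted.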